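At the reactant end of the path, before any bond has started to change, the two partners are still the molecules on the left of this drawing: `[BH3-:8][NH3+:7].COC[C:1](C(F)F)=[O:2]>>[BH2:8][NH2:7].COC[C@@H:1](C(F)F)[OH:2]`. It pays to read the scheme atom by atom, as you would read any reagent pair. The first partner, `[BH3-:8][NH3+:7]`, is the amine borane. Boron B8 and nitrogen N7 are bonded to each other, B8 carries three hydrogens, among them H8, and N7 carries three hydrogens, among them H7. As drawn, B8 has a formal negative charge and N7 a formal positive one. The second partner, `COC[C:1](C(F)F)=[O:2]`, is a ketone, with C1 as its carbonyl carbon and O2 as its carbonyl oxygen. The step drawn here, read from left to right, is a transfer of two hydrogens from an amine borane to a carbonyl group.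

Now the account of the atoms. H8 is the hydrogen that goes to carbon: B8-H8 breaks and H8-C1 forms. H7 is the hydrogen that goes to oxygen: H7-N7 breaks and H7-O2 forms. That makes two bonds that form and two that break, all in the same step, and C1-O2 drops to a single bond. The two atoms that give up the hydrogens, B8 and N7, are neighbours, and the two atoms that take them up, C1 and O2, are neighbours as well.

C1 bears two carbon groups besides O2. One is a difluoromethyl group: its carbon is attached directly to C1 and carries two fluorines and one hydrogen. The other is a methoxymethyl group: a methylene carbon attached to C1, an ether oxygen bonded to that methylene carbon, and a methyl group on the ether oxygen.

On the right of the arrow stand two new molecules. The first, `[BH2:8][NH2:7]`, is what remains of the amine borane: B8 and N7 are still joined, by a single line in the drawing on both sides of the arrow, each of them carries two hydrogens, and neither has a formal charge. The second, `COC[C@@H:1](C(F)F)[OH:2]`, is the alcohol. C1 now bears the former H8, the hydroxyl oxygen O2 with the former H7 on it, the difluoromethyl group and the methoxymethyl group. Those are four different groups, and the drawing gives one configuration at that centre.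

Energies are electronic, at B3LYP-D3(BJ)/def2-SVP in the gas phase, counted from the complex of the two partners; how far a bond has come means the share made of its change in Wiberg bond order between the path's two ends. The step has a barrier of 3.5 kcal/mol and a reaction energy of -25.6 kcal/mol. At the saddle point H7-O2 measures 1.45 Å (bond order 0.23), H8-C1 measures 1.41 Å (bond order 0.39), H7-N7 measures 1.11 Å (bond order 0.66) and B8-H8 measures 1.36 Å (bond order 0.53). The 235 steps of its class, computed alike, have a median of 38% for how far the four forming and breaking bonds have come at the saddle point, and eight of ten lie between 34% and 40%; here it is 33% on the mean: this step lies at the lower edge of that span, within a point of its end. These steps split at their median reaction energy, -17.5 kcal/mol: the more downhill half has its saddle points at a median of 36%, the other half at 39%: in this class the bonds have come less far at the saddle points of the more downhill steps; this step is of the more downhill half. Three classes computed alike, in the order of their median reaction energies, each with that median and with the median of how far the bonds have come at its saddle points: 263 steps of the kind a 1,3-dipolar cycloaddition of an azomethine ylide to an alkene: -43.1 kcal/mol, 26%; this step's own class, 235 steps: -17.5 kcal/mol, 38%; 79 steps of the kind a 1,3-dipolar cycloaddition of nitrous oxide to an alkene: +0.9 kcal/mol, 42%. In this step's class the bonds have come within 4 points of the class's median in eight of ten or more of the steps: so much to allow for on a next step of the class; less far the more downhill that next step is. At the more reliable ωB97M-V/def2-TZVP the median reaction energy for the 1,3-dipolar cycloaddition of nitrous oxide to an alkene would be about -5 kcal/mol in place of +0.9 kcal/mol, so over half of the steps counted for it are downhill, not uphill.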